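Let us start with what stands on the board. In `C=[C:9]=[N:8]C` the central carbon C9 carries a methylene end, and its neighbour N8 carries a methyl group. In `O=[C:4](O)[OH:5]` the carbon C4 carries a carbonyl oxygen, a hydroxyl group and a further hydroxyl group, whose oxygen is O5. In the product `C=[C:9]([OH:5])[N:8](C)[C:4](=O)O`, N8 holds its methyl group and C4, and C9 holds the methylene end and O5 as a hydroxyl group. So N8-C4 forms, C9-O5 forms and C4-O5 breaks, and N8-C9 drops to a single bond, all in the same step. At the saddle point the reacting atoms N8, C4, O5 and C9 form a ring of four atoms.

We take that saddle point and the minima on both sides as optimised at B3LYP-D3(BJ)/def2-SVP, and the other two levels we look at are single points on those structures. How high does the saddle point stand above the separated molecules? And how far does that number differ from one level to the next?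

The level is B3LYP-D3(BJ)/def2-SVP in the gas phase and the energies are given in electronic energy, unless something else is named; a barrier is counted from the separated molecules. For our step the calculation gives a 45.8 kcal/mol barrier in electronic energy above the separated molecules at B3LYP-D3(BJ)/def2-SVP in the gas phase.

Next on the board, with the structures untouched, comes a 51.9 kcal/mol barrier in electronic energy above the separated molecules at M06-2X/def2-TZVP//B3LYP-D3(BJ)/def2-SVP in the gas phase. Going from B3LYP-D3(BJ)/def2-SVP to M06-2X/def2-TZVP//B3LYP-D3(BJ)/def2-SVP, in electronic energy in the gas phase, raises the barrier, counted from the separated molecules, by 6.2 kcal/mol.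

The remaining single point on these structures brings a 49.4 kcal/mol barrier in electronic energy above the separated molecules at ωB97M-V/def2-TZVP//B3LYP-D3(BJ)/def2-SVP in the gas phase. Going from B3LYP-D3(BJ)/def2-SVP to ωB97M-V/def2-TZVP//B3LYP-D3(BJ)/def2-SVP, in electronic energy in the gas phase, raises the barrier, counted from the separated molecules, by 3.6 kcal/mol.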